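Two bonds have to break in `C[C@@:4]1(N)[NH:1][C:7]1=[O:9]`: N1-C7 and C4-C7. No new bond between two atoms is drawn. In the reactant, C4, C7 and N1 form a three-membered ring, C7 carries O9 as a carbonyl group, and C4 carries a methyl group and an amino group.

What is left once both bonds are gone? C7 departs with O9 as `[C-]#[O+]`, and the carbon-oxygen bond is drawn double in the reactant and triple in the product. The other fragment is `C[C:4]([NH-:1])=[NH2+]`, where C4 and N1 stay joined and the bond from C4 to the amino nitrogen goes from single to double. Its amino nitrogen carries a formal plus charge and N1 a formal minus charge.

What shape does the saddle point take? Of C4, C7, N1 and O9, three form a ring there, and a bond that changes lies outside it.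

How high is this saddle point, and how far does its energy differ from one level to another? The level is B3LYP-D3(BJ)/def2-SVP in the gas phase and the energies are given in electronic energy, unless something else is named; a barrier is counted from the minimum at the reactant end of the path. The saddle point and the minima on both sides were optimised at B3LYP-D3(BJ)/def2-SVP, and each further level here is a single point on those structures. The calculation finds a 32.4 kcal/mol barrier in electronic energy above the minimum at the reactant end of the path at B3LYP-D3(BJ)/def2-SVP in the gas phase. For the step as a whole there is a reaction energy of -21.6 kcal/mol in electronic energy between the minima at the two ends of the path at B3LYP-D3(BJ)/def2-SVP in the gas phase.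

What does a single point at B3LYP/def2-SVP give? The saddle point stands at a 32.7 kcal/mol barrier in electronic energy above the minimum at the reactant end of the path at B3LYP/def2-SVP//B3LYP-D3(BJ)/def2-SVP in the gas phase. The step comes to a reaction energy of -22.4 kcal/mol in electronic energy between the minima at the two ends of the path at B3LYP/def2-SVP//B3LYP-D3(BJ)/def2-SVP in the gas phase. Set against B3LYP-D3(BJ)/def2-SVP, B3LYP/def2-SVP//B3LYP-D3(BJ)/def2-SVP moves the barrier, counted from the minimum at the reactant end of the path, by 0.4 kcal/mol, which counts as about the same, both in electronic energy in the gas phase.

What does the remaining single point at ωB97M-V/def2-TZVP give? For the saddle point it is a 31.0 kcal/mol barrier in electronic energy above the minimum at the reactant end of the path at ωB97M-V/def2-TZVP//B3LYP-D3(BJ)/def2-SVP in the gas phase. The step has a reaction energy of -27.2 kcal/mol in electronic energy between the minima at the two ends of the path at ωB97M-V/def2-TZVP//B3LYP-D3(BJ)/def2-SVP in the gas phase. Set against B3LYP-D3(BJ)/def2-SVP, ωB97M-V/def2-TZVP//B3LYP-D3(BJ)/def2-SVP lowers the barrier, counted from the minimum at the reactant end of the path, by 1.4 kcal/mol, both in electronic energy in the gas phase.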